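`CO[C:7](=[CH2:3])[O:8][CH2:4][C:1](C1OCCO1)=[CH2:6]`

We have one bond to make and one to break: C3-C6 forms and O8-C4 breaks. Let us put the starting structure on the board, `CO[C:7](=[CH2:3])[O:8][CH2:4][C:1](C1OCCO1)=[CH2:6]`. C7 carries the methoxy group, the methylene end C3 and O8; O8 links through C4 to C1; and C1 carries the other methylene end, C6, and a five-membered ring with two oxygens in it. Around those two bonds the double bonds have to move. C7-O8 rises to a double bond, C3-C7 drops to a single bond, C4-C1 rises to a double bond and C1-C6 drops to a single bond. Read from left to right, the whole change is `CO[C:7](=[CH2:3])[O:8][CH2:4][C:1](C1OCCO1)=[CH2:6]>>CO[C:7]([CH2:3][CH2:6][C:1](C1OCCO1)=[CH2:4])=[O:8]`. What comes out is `[CH2:4]=[C:1]([CH2:6][CH2:3][C:7](=[O:8])OC)C1OCCO1`: C7 is now an ester carbon with O8 as its carbonyl oxygen, and a chain runs from C7 through C3 and C6 to C1, where C4 stands as a methylene end.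

Let us count the reacting atoms around the loop: C3, C7, O8, C4, C1, C6. They form a ring of six atoms at the transition state, and here the fork opens. Both paths make and break the same bonds, and as drawn they start from one structure and reach one structure. What differs is the shape of that ring, and it gives the paths their names: boat and chair.

To talk about progress along the bonds we need a yardstick: by bond order is meant the Wiberg bond order in the IAO basis, at B3LYP-D3(BJ)/def2-SVP. With that agreed, three questions stand open. How far has each bond come at each transition state? How high does each transition state stand above the shared reactant? And what separates the two saddle points beyond their names?

We take the boat path to its transition state. Of the bond on its way in, C3-C6, and the bond on its way out, O8-C4, which has travelled further? O8-C4 is further along than C3-C6 at the boat transition state. Now we ask the same question of the chair path, with the same pair of labels. At the chair transition state, O8-C4 is further along than C3-C6. Where does each saddle point stand on the way from reactant to product? The transition state is early in both paths.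

Now we want heights, and we fix the convention for them. Unless something else is named, an energy here is an electronic energy at ωB97M-V/def2-TZVP on geometries from B3LYP-D3(BJ)/def2-SVP in the gas phase, and a barrier is counted from the reactant at its lowest located minimum. Each path ends at `C=C(CCC(=O)OC)C1OCCO1`, and we look at that end of the reaction next: in the calculation, the reaction energy in electronic energy between the separate, relaxed molecules of the two sides at ωB97M-V/def2-TZVP//B3LYP-D3(BJ)/def2-SVP in the gas phase on the chair path, -37.1 kcal/mol, and that on the boat path, -37.2 kcal/mol, are about the same. That brings us to the height of each transition state. From the chair path to the boat path the barrier in electronic energy above the reactant at its lowest located minimum at ωB97M-V/def2-TZVP//B3LYP-D3(BJ)/def2-SVP in the gas phase goes up by 4.0 kcal/mol, from 23.9 kcal/mol to 27.9 kcal/mol. With those two barriers on the board, the chair path is favoured over the boat path, of the paths computed.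

Where do the two transition states part ways? We begin with the progress of the two bonds that form and break. Here the two paths are about the same in the mean share of their change in bond order that the two forming and breaking bonds have made, the share of its change in bond order that C3-C6 has made and the share of its change in bond order that O8-C4 has made, all at the transition state. How even is the change across those bonds at each saddle point? For that balance, the synchronicity at the chair transition state, 0.76, is larger than that at the boat transition state, 0.68. The geometries come with barriers of their own. The barrier in electronic energy above the reactant at its lowest located minimum at B3LYP-D3(BJ)/def2-SVP in the gas phase on the boat path, 21.9 kcal/mol, is higher than that on the chair path, 18.1 kcal/mol.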